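`COC(=O)[C@@H]1C[C@@:3]2(C(=O)OC)[CH:2]=[CH:8][C@@H:5]1[O:9][C:6]2=O`

Start with what sits on the reacting atoms. C3 is a quaternary carbon: it carries an ester group, the ring methylene, the alkene carbon C2 and the lactone carbonyl carbon C6. C5 carries one hydrogen and the lactone oxygen O9, and it is joined to the alkene carbon C8 and to the ring carbon that bears the second ester group. C2 and C8 are joined by the ring's double bond. The bridge of C6 and O9 spans C3 and C5. The reaction as drawn is `COC(=O)[C@@H]1C[C@@:3]2(C(=O)OC)[CH:2]=[CH:8][C@@H:5]1[O:9][C:6]2=O>>COC(=O)[C@@H]1C[C:3](C(=O)OC)=[CH:2][CH:8]=[CH:5]1.O=[C:6]=[O:9]`. As drawn, from left to right, this step is a retro-Diels-Alder loss of carbon dioxide from the bicyclic adduct of a 2-pyrone and an alkene.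

Two bonds break, C3-C6 and C5-O9. C3-C2 and C8-C5 rise to double bonds, C2-C8 drops to a single bond, and O9-C6 gains double-bond character.

The forecaster reasoned that carbon dioxide and a conjugated diene would be a very stable pair, so the product side should lie well below the reactant. A central transition state should come of this, with both breaking bonds stretched. The forecaster reasoned that C5-O9 is weaker than C3-C6, so C5-O9 should lengthen first. Positive character at C5 could spread into the alkene at C8. The ester group on C3 should help the second cleavage once C3-C6 gives way. The gap between the two should be small enough to leave a single concerted stage with no intermediate. The forecaster judged the height of the barrier from the rigid bicyclic skeleton and the strongly exothermic outcome.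

Now to the path. Unless something else is named, an energy here is an electronic energy at B3LYP-D3(BJ)/def2-SVP in the gas phase, and a barrier is counted from the minimum at the reactant end of the path. Bond orders are Wiberg bond orders in the IAO basis.

Where does the transition state lie? The transition state lies at 51% of the stretch of the path in which the bonds change. Take the bonds C3-C6 and C5-O9. 49% into the stretch of the path in which the bonds change, the electronic energy at B3LYP-D3(BJ)/def2-SVP in the gas phase stands at 28.6 kcal/mol above the minimum at the reactant end of the path; C3-C6 is 1.82 Å long (bond order 0.57), C5-O9 is 2.12 Å long (0.31).

How high is the barrier? The calculation gives a barrier in electronic energy above the minimum at the reactant end of the path at ωB97M-V/def2-TZVP//B3LYP-D3(BJ)/def2-SVP in the gas phase that comes to 35.9 kcal/mol, and beside it stands a barrier in electronic energy above the minimum at the reactant end of the path at B3LYP-D3(BJ)/def2-SVP in the gas phase that comes to 28.6 kcal/mol. The blind forecast of 30.0 kcal/mol for the barrier in electronic energy above the minimum at the reactant end of the path at B3LYP-D3(BJ)/def2-SVP in the gas phase came out 1.4 kcal/mol too high, which counts as a hit.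

Now the position of the saddle point. The blind forecast that the transition state would be central holds: the two breaking bonds have made 54% of their change in bond order at the transition state, on average: by that measure (under 40% early, over 60% late) it is central; where it lies on the way, in per cent of the stretch, is another measure.

Do the two bonds change together, or one after the other? The blind forecast that C5-O9 would change before C3-C6 along the path holds: along the path C5-O9 changes before C3-C6. C5-O9 reaches half of its change at 39% of the stretch of the path in which the bonds change, while C3-C6 reaches half of its change at 57% of that stretch. On the shape of the path, the blind forecast that the path would run in one stage holds: along the path the bonds change in one stage.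

Next on the path, read C3-C6 and C5-O9 again. 77% into the stretch of the path in which the bonds change, the electronic energy at B3LYP-D3(BJ)/def2-SVP in the gas phase stands at 19.0 kcal/mol above the minimum at the reactant end of the path; C3-C6 is 2.14 Å long (bond order 0.21), C5-O9 is 2.30 Å long (0.08).

The point at 77% of that stretch is not the path's end: its energy stands 35.6 kcal/mol above the minimum at the product end of the path. The step comes with a -16.6 kcal/mol reaction energy in electronic energy between the minima at the two ends of the path at B3LYP-D3(BJ)/def2-SVP in the gas phase.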